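I need the bonds that change, and I read them off `CCC=[C:3]=[O:1].CC(C)[C:7](C)=[C:8]=O>>CC/C=[C:3]1\[O:1][C:8](=O)[C@@:7]1(C)C(C)C`. C7-C3 forms. C8-O1 forms. C7-C8 drops to a single bond. C3-O1 drops to a single bond. So two new bonds join the two molecules. C3 keeps its double bond to the chain carbon. C8 keeps its double bond to its outer oxygen. C7 carries the methyl and the isopropyl group. The product holds a four-membered ring.

The step drawn here, read from left to right, is a [2+2] cycloaddition of two ketenes to a 4-alkylidene beta-lactone (the diketene type).

Now the energy of the saddle point. How high is it? When I say the barrier, which number do I mean? Is there one number or several? How far apart do they lie?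

I fix my convention now: barriers are counted from the separated molecules; unless something else is named they are given in electronic energy, in the gas phase, at ωB97M-V/def2-TZVP//B3LYP-D3(BJ)/def2-SVP. My starting figure is a barrier of 16.8 kcal/mol in electronic energy above the separated molecules at ωB97M-V/def2-TZVP//B3LYP-D3(BJ)/def2-SVP in the gas phase.

I walk on through the kinds of energy, one at a time. Zero-point motion is the next thing to include. That brings me to a barrier of 18.2 kcal/mol in electronic energy with zero-point energy above the separated molecules at ωB97M-V/def2-TZVP//B3LYP-D3(BJ)/def2-SVP in the gas phase. Going from electronic energy to electronic energy with zero-point energy at B3LYP-D3(BJ)/def2-SVP in the gas phase raises the barrier, counted from the separated molecules, by 1.4 kcal/mol.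

Enthalpy is my next stop. I land on a barrier of 17.4 kcal/mol in enthalpy above the separated molecules at ωB97M-V/def2-TZVP//B3LYP-D3(BJ)/def2-SVP in the gas phase. Going from electronic energy to enthalpy at B3LYP-D3(BJ)/def2-SVP in the gas phase moves the barrier, counted from the separated molecules, by 0.7 kcal/mol, which counts as about the same.

I take the next kind on my list. Here I write down a barrier of 31.8 kcal/mol in free energy (harmonic, 1 atm) above the separated molecules at ωB97M-V/def2-TZVP//B3LYP-D3(BJ)/def2-SVP in the gas phase. Going from electronic energy to free energy (harmonic, 1 atm) at B3LYP-D3(BJ)/def2-SVP in the gas phase raises the barrier, counted from the separated molecules, by 15.1 kcal/mol.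

Now I turn to the treatment of the low modes. I note a barrier of 32.2 kcal/mol in free energy (low modes after Grimme, 1 atm) above the separated molecules at ωB97M-V/def2-TZVP//B3LYP-D3(BJ)/def2-SVP in the gas phase.

One choice remains for me, the standard state. The standard state of a free energy for a dissolved species is the reference concentration at which that free energy is quoted, a unit molar concentration in place of a reference pressure. On that footing I note a barrier of 29.9 kcal/mol in free energy (harmonic, 1 M) above the separated molecules at ωB97M-V/def2-TZVP//B3LYP-D3(BJ)/def2-SVP in the gas phase. Beside it I put a barrier of 30.3 kcal/mol in free energy (low modes after Grimme, 1 M) above the separated molecules at ωB97M-V/def2-TZVP//B3LYP-D3(BJ)/def2-SVP in the gas phase.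

Last, I follow the step to its end, the ring product. I write down a -29.1 kcal/mol reaction energy in electronic energy between the minima at the two ends of the path at B3LYP-D3(BJ)/def2-SVP in the gas phase. Its companion figure is a -31.2 kcal/mol reaction energy in electronic energy between the minima at the two ends of the path at ωB97M-V/def2-TZVP//B3LYP-D3(BJ)/def2-SVP in the gas phase.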